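In `C[Se@@:5](=[O:2])[CH2:7][CH2:4]c1ccc(OC(F)(F)F)cc1>>C[Se:5][OH:2].FC(F)(F)Oc1ccc([CH:4]=[CH2:7])cc1`, the selenium atom Se5 carries a methyl group, the doubly bonded oxygen O2 and the methylene carbon C7, and it is drawn as a stereocentre. C7 is joined to C4, a second methylene carbon. C4 bears the named hydrogen H4, one further hydrogen and a benzene ring, and that ring has a trifluoromethoxy group para to C4.

The step drawn here, read from left to right, is a selenoxide syn elimination.

Which atoms of the reactant take part? The labels mark O2, Se5, C7 and C4, and the hydrogen H4 takes part as well. Through the molecule, the chain from O2 to H4 runs over Se5, C7 and C4. The methyl group, the benzene ring and the trifluoromethoxy group stand on both sides of the arrow as they are drawn on the left.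

Which bonds change? Two bonds break: H4-C4 and C7-Se5. One bond forms: H4-O2. C4-C7, a single bond on the left, rises to a double bond.

How many molecules stand on the right, and what is new in each? One molecule on the left gives two on the right. In the selenium product, O2 now bears the former H4 and is singly bonded to Se5, which keeps its methyl group and has lost its carbon chain. The other product is an alkene, new in its double bond: C4 bears the ring and one hydrogen, and C7 is a terminal methylene.

B3LYP-D3(BJ)/def2-SVP, gas phase, for energies, geometries and harmonic frequencies alike; in this class one molecule passes through the saddle point, and both barriers count from the reactant at its lowest located minimum.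

Vibrations keep half a quantum each even at absolute zero: the zero-point energy; its change on the way to the saddle point goes into the barrier.

A correction of -3.8 kcal/mol leads from 18.3 kcal/mol in electronic energy to 14.5 kcal/mol with zero-point energy.

69 reactions counted for the class: a median correction of -3.6 kcal/mol, four in five between -3.9 kcal/mol and -3.3 kcal/mol.

Taking 3.6 kcal/mol off the electronic barrier of each of these reactions gave the one with zero-point energy to within 0.3 kcal/mol in at least four cases in five: the margin to keep.

For this reaction the median correction gives 14.7 kcal/mol, the computed barrier 14.5 kcal/mol: a gap of 0.2 kcal/mol, inside the margin.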